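Could you walk me through the two ways this azide and this bromoalkyne can join, and tell me how high the barrier is on each?

Start with what the two paths have in common. Both begin from the same pair of molecules, the azide `COc1cccc([N:9]=[N+:3]=[N-:6])c1` and the alkyne `C[C:5]#[C:4]Br`. In the azide, the chain of three nitrogens runs from N9, which carries the methoxyphenyl ring, through the central N3 to the terminal N6. In the alkyne, C5 carries the methyl group, C4 carries the bromine, and a triple bond joins the two carbons. Both paths bring the two ends of the nitrogen chain onto the two alkyne carbons, and each path makes two new bonds. Each product holds a new five-membered ring of three nitrogens and two carbons, and the methoxyphenyl ring stays on N9 throughout.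

Now the fork, which lies in the question of which alkyne carbon meets which nitrogen. One possibility is the path with the bromo-bearing carbon at the substituted nitrogen: `COc1cccc([N:9]=[N+:3]=[N-:6])c1.C[C:5]#[C:4]Br>>COc1cccc(-[n:9]2[n:3][n:6][c:5](C)[c:4]2Br)c1`. Here N9-C4 forms and N6-C5 forms, and the bromine ends up on the ring carbon joined to N9. The other possibility is the path with the bromo-bearing carbon at the terminal nitrogen: `COc1cccc([N:9]=[N+:3]=[N-:6])c1.C[C:5]#[C:4]Br>>COc1cccc(-[n:9]2[n:3][n:6][c:4](Br)[c:5]2C)c1`. Here N9-C5 forms and N6-C4 forms, and the bromine ends up on the ring carbon joined to N6, with the methyl group on the carbon joined to N9.

That leaves three questions open. At the transition state, how far has each new bond come, and does one of a pair stand further on than its partner? How high is the barrier on each path? And how do the two product sides compare in energy?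

For the first question the yardstick is the bond order, and bond orders are Wiberg bond orders in the IAO basis, at B3LYP-D3(BJ)/def2-SVP. Go to the path that joins C4 to N9, where the reacting atoms form a ring of five atoms at the transition state. There N9-C4 has made 20% of its change in bond order at the transition state of the bromo-bearing carbon at substituted nitrogen path, and N6-C5 has made 22% of its change in bond order. Does one of this pair stand further on? N6-C5 and N9-C4 are about equally far along at the transition state of the bromo-bearing carbon at substituted nitrogen path.

Now the rival path, which joins C5 to N9. N9-C5 has made 19% of its change in bond order at the transition state of the bromo-bearing carbon at terminal nitrogen path, and N6-C4 has made 22% of its change in bond order. The same question goes to this pair of bonds. N6-C4 and N9-C5 are about equally far along at the transition state of the bromo-bearing carbon at terminal nitrogen path. And where does the saddle point stand along each path? The transition state is early in both paths. Set side by side, the two paths are about the same in the mean share of their change in bond order that the two forming bonds have made and the synchronicity, all at the transition state.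

On to the second question, the heights. Barriers are counted from the separated molecules; unless something else is named they are given in electronic energy, in the gas phase, at ωB97M-V/def2-TZVP//B3LYP-D3(BJ)/def2-SVP. Put the two paths beside each other, and the barrier in electronic energy above the separated molecules at ωB97M-V/def2-TZVP//B3LYP-D3(BJ)/def2-SVP in the gas phase on the bromo-bearing carbon at terminal nitrogen path, 21.4 kcal/mol, and that on the bromo-bearing carbon at substituted nitrogen path, 21.3 kcal/mol, are about the same. Written as a gap, the barrier in electronic energy above the separated molecules at ωB97M-V/def2-TZVP//B3LYP-D3(BJ)/def2-SVP in the gas phase of the bromo-bearing carbon at substituted nitrogen path and that of the bromo-bearing carbon at terminal nitrogen path lie 0.1 kcal/mol apart, which counts as about the same. Is there a winner to name between them? The bromo-bearing carbon at substituted nitrogen path and the bromo-bearing carbon at terminal nitrogen path lie too close to name a winner.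

The third question turns to the products, which carry the same atoms, with bromine and methyl trading places on the ring. For these two, the reaction energy in electronic energy between the separate, relaxed molecules of the two sides at ωB97M-V/def2-TZVP//B3LYP-D3(BJ)/def2-SVP in the gas phase on the bromo-bearing carbon at substituted nitrogen path, -72.4 kcal/mol, is higher than that on the bromo-bearing carbon at terminal nitrogen path, -74.7 kcal/mol. Finally, for a second pair of barriers, the barrier in electronic energy above the separated molecules at B3LYP-D3(BJ)/def2-SVP in the gas phase on the bromo-bearing carbon at terminal nitrogen path, 16.1 kcal/mol, and that on the bromo-bearing carbon at substituted nitrogen path, 15.4 kcal/mol, are about the same.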